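In `c1(cccc2c1n(C)[c:4]([O-:7])c2C1=Nc2ccccc2/C1=N\OCCBr)Br.C[CH2:9][Br:3]>>c1c2c(n([c:4](c2C2=Nc3ccccc3/C2=N\OCCBr)[O:7][CH2:9]C)C)c(cc1)Br.[Br-:3]`, what does it cost to join O7 to C9 and to part C9 from Br3?

In kind, the step is a halide displacement at carbon by an aryloxide.

The drawn structures come first. In the substrate, O7 bears the formal negative charge and is bonded to C4, a ring carbon that is also bonded to the ring nitrogen carrying a methyl group. The other ring neighbour of C4 bears a bicyclic substituent whose oxime oxygen carries a bromoethyl chain. In the bromoethane, C9 is a methylene carbon that bears a methyl group and Br3. The substrate holds two further carbon-bromine bonds, one on its benzo ring and one in that chain, and neither changes as drawn. One bond forms, O7-C9, and one breaks, C9-Br3. The product is an ethyl ether on C4, beside bromide, which now holds the negative charge.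

Three questions open up: how long are the two reacting bonds at the saddle point, how much bond order do they keep there, and which partner gives electrons?

As reference lengths, the bromoethane has C9-Br3 of length 1.97 Å at the path's start, and the ether has an O7-C9 length of 1.47 Å at the path's product end. The calculation finds lengths of 2.00 Å for O7-C9 and 2.56 Å for C9-Br3 in the transition structure. Here, GFN2-xTB supplied the Wiberg bond orders and the charges. The two reacting bonds carry a bond order of 0.32 for O7-C9 at the saddle point and a bond order of 0.46 for C9-Br3. The oxygen's bond to the ring is drawn single on both sides of the reaction; the computed structure has a bond order of 1.38 for C4-O7. As for the electrons, the substrate has given up charge at the transition state, and the bromoethane has taken up charge at the transition state.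

That leaves the cost. The origin of both energies and geometries is a neural network potential named OrbMol v2. In this answer, gas-phase free energy (low modes treated after Grimme, at 298 K and 1 atm) is meant, counted from the two partners' complex, unless said otherwise. The step comes out with a 22.9 kcal/mol barrier. The path was traced from a single initial conformer. The potential imitates ωB97M-V/def2-TZVPD.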